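`[RhH:3]<-1(<-[P](C2CCCCC2)(C2CCCCC2)C2CCCCC2)(<-[C-]#[O+])(<-[C-]#[O+])<-[CH2:4]=[CH:1]1Cn1ncc2c(C)ncn2c1=O`

The fused pair of rings, with its methyl group and its ring carbonyl, stays the same on both sides of the step, and the methylene tying it to C1 stays too. The ligands on Rh3 also ride along unchanged. Here is the step. `[RhH:3]<-1(<-[P](C2CCCCC2)(C2CCCCC2)C2CCCCC2)(<-[C-]#[O+])(<-[C-]#[O+])<-[CH2:4]=[CH:1]1Cn1ncc2c(C)ncn2c1=O>>[Rh:3]([C@@H:1](Cn1c(n2cnc(C)c2cn1)=O)[CH3:4])(<-[C-]#[O+])(<-[P](C1CCCCC1)(C1CCCCC1)C1CCCCC1)<-[C-]#[O+]` The source of both energies and geometries is the neural network potential OrbMol v2. An arrow in the drawing marks a ligand atom that lends electrons to the metal, and arrows from neighbouring carbons stand for one side-on hold. In the starting complex Rh3 bears tricyclohexylphosphine and two carbon monoxide ligands, and the same metal holds H3 and, side-on, the alkene C1-C4. What happens here is a hydride shift from rhodium to the end carbon of a bound alkene. By the drawing, C4-H3 forms, and Rh3-H3 and Rh3-C4 break.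

Working from the drawing, the type of step and a note on the start, with no number in hand, the forecaster pictured a saturated rhodium hydride, its metal crowded by the carbonyls and the bulky phosphine. It reasoned that the alkene had to turn about its hold on Rh3 until C4, C1, Rh3 and H3 came nearly into one plane, and that this gave up some back-donation from a metal whose carbonyls already competed for that electron density, leaving the alkene weakly held and the turn costly, while the hydride also had to bend toward C4. Insertion relieved the electron count and left an unsaturated alkyl, so it judged the step only mildly uphill or about level, with a fairly central saddle, perhaps slightly early, and an agostic-like four-centre shape. Placing the metal on the substituted carbon C1 put a secondary alkyl beside the large phosphine, which it counted as added steric cost. The electron-poor ring, acting through the methylene, seemed able to give mild stabilisation to the growing metal-carbon bond at C1, though a ring nitrogen or carbonyl offered little direct help, and it settled on a barrier somewhat above that of the linear route. At the saddle it pictured Rh3-H3 stretched only modestly, the hydrogen staying strongly attached to the metal, and C4-H3 still long, far from its final length.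

Now for what came back. OrbMol v2 imitates ωB97M-V/def2-TZVPD, and a small network taught at this level on similar steps corrected the electronic energies. One arrangement of the ligands was computed. Barriers count from the starting minimum, in gas-phase electronic energy. The computation shows a climb of 20.2 kcal/mol to the saddle point. A single initial conformer stands behind the barrier. The guess for the barrier, 12.0 kcal/mol, turned out 8.2 kcal/mol too low. End minus start comes to 0.6 kcal/mol, and the two count as level. Zero-point energy is missing from the electronic energies, while a hydrogen moves in this step.

The hydrogen is the atom to watch first. At the outset Rh3-H3 is 1.56 Å, at the top 1.62 Å. The guess for Rh3-H3 in the transition structure, 1.64 Å, ended up 0.02 Å too long. On its way to carbon, at the top C4-H3 is 1.57 Å, at the finish 1.09 Å. The guess of 1.70 Å for C4-H3 at the transition state was 0.13 Å too long. At the top Rh3-C4 stands at 2.23 Å, and Rh3-C1 stands at 2.14 Å at the top. The old alkene bond tells its own story: at the outset C1-C4 is 1.40 Å, at the top 1.44 Å, at the finish 1.53 Å. The angle C1-Rh3-H3 measures 75° at the top, and at the top the angle Rh3-H3-C4 comes to 89°. At the start the alkene lies across the line from Rh3 to H3, so its turn is part of the climb. Only this step of the cycle was computed.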